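`CC(C)[C:2]1=[C:8](C)[CH2:3]N(C)[CH2:9]1>>CC(C)[c:2]1[c:8](C)[cH:3]n(C)[cH:9]1.[H][H]`

`CN1[CH2:9][C:2](c2cc(F)cc(F)c2)=[C:8](C)[CH2:3]1>>Cn1[cH:9][c:2](-c2cc(F)cc(F)c2)[c:8](C)[cH:3]1.[H][H]`

The two reactions shown share their class: either one, taken from left to right as drawn, is a loss of dihydrogen from a five-membered ring (a 1,4-elimination across the ring).

In both the isopropyl member and the 3,5-difluorophenyl member, the left-hand side is one molecule: a five-membered ring built from C2, C8, C3, C9 and a nitrogen atom. That nitrogen carries a methyl group and stands between C3 and C9. C8 carries a second methyl group, C2 and C8 share the ring's one double bond, and C3 and C9 are methylene carbons. The right-hand side of each reaction holds two molecules: dihydrogen and a pyrrole ring in which C3 and C9 each carry one hydrogen. The H9-H3 bond is new. The H9-C9 bond and the C3-H3 bond are gone. In the pyrrole ring, drawn with localised bonds, C9-C2 rises to a double bond and C8-C3 rises to a double bond, while C2-C8 drops to a single bond. The one changed group stands on C2 on both sides of each reaction: the isopropyl group in the isopropyl member, the 3,5-difluorophenyl group in the 3,5-difluorophenyl member. C2 is itself an atom whose ring bonds change. It is a direct neighbour of C9, the carbon of the H9-C9 bond, and it lies two bonds from C3, the carbon of the C3-H3 bond.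

One definition serves both members: right-hand side less left-hand side, taken between the separate, relaxed molecules of the two sides; structures are not part of the comparison: reactants and products are those optimised at B3LYP-D3(BJ)/def2-SVP for both levels; two reaction energies within 1.0 kcal/mol of each other are too close to call; otherwise the more negative one is named as the lower; neither the kind of energy nor the medium changes: each number is an electronic reaction energy in the gas phase. Taken at B3LYP-D3(BJ)/def2-SVP, the reaction energy is 6.8 kcal/mol in the isopropyl member's case and 5.6 kcal/mol in the 3,5-difluorophenyl member's: a difference of 1.2 kcal/mol, and the 3,5-difluorophenyl member lies lower. For the reaction energy at ωB97M-V/def2-TZVP the calculation returns 8.7 kcal/mol for the isopropyl member and 7.6 kcal/mol for the 3,5-difluorophenyl member, so that the 3,5-difluorophenyl member lies 1.1 kcal/mol lower. The 3,5-difluorophenyl member's reaction energy less the isopropyl member's equals the energy of an exchange on paper, in which the 3,5-difluorophenyl member's reaction runs forwards and the isopropyl member's backwards. On going from B3LYP-D3(BJ)/def2-SVP to ωB97M-V/def2-TZVP the reaction energy of the isopropyl member shifts by +1.9 kcal/mol, the one of the 3,5-difluorophenyl member by +2.0 kcal/mol: the difference goes from -1.2 kcal/mol to -1.1 kcal/mol, a change of 0.1 kcal/mol. From 178 reactions of this class 213 pairs were formed and counted: signs aside, the median is 1.5 kcal/mol for a reaction energy's shift and 0.1 kcal/mol for a difference's change, and 0.3 kcal/mol bounds the change in eight pairs out of ten; a lower member is named at B3LYP-D3(BJ)/def2-SVP in 88 pairs; at ωB97M-V/def2-TZVP that member stays lower in 83, gives way in none, and the call is too close in 5; that count includes this pair. For one more pair from the class, estimate the difference at ωB97M-V/def2-TZVP by the one at B3LYP-D3(BJ)/def2-SVP; eight times out of ten the two lie within 0.3 kcal/mol; the ranking is kept in 83 of 88 ranked pairs; one reaction energy alone shifts by 1.5 kcal/mol in the median, at least double the 0.1 kcal/mol of a difference; the counts compare one setting with the other and give no verdict on either level. For this pair the rule is off by 0.1 kcal/mol, a miss within the 0.3 kcal/mol that covers eight pairs in ten; and the 3,5-difluorophenyl member keeps the lower reaction energy from B3LYP-D3(BJ)/def2-SVP to ωB97M-V/def2-TZVP.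

How often such an estimate holds was counted on some computed cases of the class; for further cases it may hold less often.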